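Problem. Take the rearrangement `[H]/[N:8]=[C:3](/[C:1]#[C:9][NH2:4])[CH:7]=C>>C=[CH:7][C:1]([C-:9]=[NH2+:4])=[C:3]=[NH:8]`, in which one molecule gives one molecule. Unless something else is named, an energy here is an electronic energy at B3LYP-D3/TZVP in the gas phase, and a barrier is counted from the reactant as the data set optimised it on its own. The energies are the RGD1 data set's own, at B3LYP-D3/TZVP; the set assigned the saddle point to this reaction with a trained classifier and reports no path followed from it at a DFT level; bond orders and charges are ours, at B3LYP-D3(BJ)/def2-SVP on the data set's geometries. How high is the barrier, and which of the two bonds, C3-C7 or C7-C1, is further along at the transition state?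

Solution. Read the reactant as drawn. C3 is the imine carbon: it holds a double bond to N8, a single bond to the alkyne carbon C1 and a single bond to C7, the inner carbon of the vinyl group. C1 is triply bonded to C9, and C9 carries the amino nitrogen N4. Now read the product. The vinyl group hangs on C1, and C3 has only two neighbours left, C1 and N8, with a double bond drawn to each. C9 is drawn with a negative charge and N4 with a positive one, joined by a double bond.

So the vinyl group changes its neighbour. C3-C7 breaks and C7-C1 forms. C3 and C1 are bonded to each other on both sides, so the reacting atoms C7, C3 and C1 make a ring of three at the saddle point, with C7 held between the two carbons.

Where does C7 sit between them? The geometry shows lengths of 1.79 Å for C7-C1 and 1.80 Å for C3-C7 at the transition state.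

How far has each bond come? For this, bond orders are Wiberg bond orders in the IAO basis and charges are IAO charges, at B3LYP-D3(BJ)/def2-SVP on the data set's geometries. The calculation gives a C3-C7 bond order of 0.49 at the transition state and a C7-C1 bond order of 0.52. Counted as shares, C3-C7 stands at 53% of its change in bond order, and C7-C1 stands at 49% of its change in bond order. On the comparison asked for: at the transition state, C3-C7 and C7-C1 are about equally far along.

What of the bonds around the ring of three? C1-C9 drops to a single bond in the drawing, and N4-C9 rises to a double bond. The calculation gives a C1-C9 bond order of 1.53 at the transition state and an N4-C9 bond order of 1.46.

How high is the climb? The calculation gives a 66.2 kcal/mol barrier in electronic energy at B3LYP-D3/TZVP in the gas phase (above the reactant as the data set optimised it on its own).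

Where does the charge-separated product stand in energy? The calculation gives a reaction energy of 18.4 kcal/mol in electronic energy at B3LYP-D3/TZVP in the gas phase (between the molecules of the two sides, each as the data set optimised it on its own).

What does the way back cost? The calculation gives a reverse barrier of 47.7 kcal/mol in electronic energy at B3LYP-D3/TZVP in the gas phase (above the product as the data set optimised it on its own).

Answer: a barrier of 66.2 kcal/mol in electronic energy at B3LYP-D3/TZVP in the gas phase (above the reactant as the data set optimised it on its own); C3-C7 and C7-C1 equally far along at the transition state.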